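`CO[C:5]1=[CH:8][CH2:2][S:7](=O)(=O)[C:9]1(C)C`

A: C2-S7 and C9-S7 are the two bonds that have to break in `CO[C:5]1=[CH:8][CH2:2][S:7](=O)(=O)[C:9]1(C)C>>CO[C:5]([CH:8]=[CH2:2])=[C:9](C)C.O=[S:7]=O`.

B: Does anything form between atoms that start apart?

A: Nothing does. The ring of the reactant has five members, and sulfur joins two of its carbons.

B: What happens to the carbon frame, then?

A: C2-C8 rises to a double bond. C5-C9 rises to a double bond. C8-C5 drops to a single bond. The methoxy group stays on C5, the two methyl groups stay on C9, and S7 leaves with both its oxygens. The step drawn here, read from left to right, is a cheletropic loss of sulfur dioxide from a 3-sulfolene to a diene.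

B: So three things are open. How high is the climb to the saddle point? From which starting point is that height counted? And how far does the number move with the level of theory?

A: The level is ωB97M-V/def2-TZVP//B3LYP-D3(BJ)/def2-SVP in the gas phase, the energies are given in electronic energy and a barrier is counted from the reactant at its lowest located minimum, unless something else is named. The climb to the saddle point comes out as a 37.0 kcal/mol barrier at ωB97M-V/def2-TZVP//B3LYP-D3(BJ)/def2-SVP in the gas phase, in electronic energy, above the reactant at its lowest located minimum.

B: One molecule goes in, so there are no two partners to pull apart. The path still has a minimum at its reactant end. What is the count from there?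

A: From that minimum, the calculation has a 36.9 kcal/mol barrier at ωB97M-V/def2-TZVP//B3LYP-D3(BJ)/def2-SVP in the gas phase, in electronic energy, above the minimum at the reactant end of the path.

B: Now keep the geometries and change the level. What do the five levels give?

A: With the saddle point and the minima on both sides kept as optimised at B3LYP-D3(BJ)/def2-SVP, the barrier in electronic energy above the reactant at its lowest located minimum in the gas phase comes to 22.2 kcal/mol at B3LYP-D3(BJ)/def2-SVP, 24.7 kcal/mol at B3LYP/6-31G(d), 26.9 kcal/mol at B3LYP-D3(BJ)/def2-TZVP, 34.4 kcal/mol at PBE0-D3(BJ)/def2-TZVP and 37.0 kcal/mol at ωB97M-V/def2-TZVP.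

B: Take the level of the geometries as the yardstick. Where does the next one stand against it?

A: With B3LYP-D3(BJ)/def2-SVP as the reference, B3LYP/6-31G(d)//B3LYP-D3(BJ)/def2-SVP gives a barrier, counted from the reactant at its lowest located minimum, that is 2.5 kcal/mol higher, in electronic energy in the gas phase.

B: And the one after that?

A: With B3LYP-D3(BJ)/def2-SVP as the reference, B3LYP-D3(BJ)/def2-TZVP//B3LYP-D3(BJ)/def2-SVP gives a barrier, counted from the reactant at its lowest located minimum, that is 4.7 kcal/mol higher, in electronic energy in the gas phase.

B: The third?

A: With B3LYP-D3(BJ)/def2-SVP as the reference, PBE0-D3(BJ)/def2-TZVP//B3LYP-D3(BJ)/def2-SVP gives a barrier, counted from the reactant at its lowest located minimum, that is 12.2 kcal/mol higher, in electronic energy in the gas phase.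

B: Where does the step lead, then, once the sulfur has gone and the open chain stands at the far end of the path?

A: The step shows a 3.8 kcal/mol reaction energy at B3LYP-D3(BJ)/def2-SVP in the gas phase, in electronic energy, between the minima at the two ends of the path. The path has a 17.9 kcal/mol reaction energy at ωB97M-V/def2-TZVP//B3LYP-D3(BJ)/def2-SVP in the gas phase, in electronic energy, between the minima at the two ends of the path.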